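Question: on one set of geometries for the step below, how high is the barrier and how large is the reaction energy at each level of theory, and how far do these numbers differ from level to level?

In `N#Cc1ccc([N:9]=[N+:1]=[N-:7])cc1.c1coc([C:4]#[CH:6])n1>>N#Cc1ccc(-[n:9]2[n:1][n:7][cH:6][c:4]2-c2ncco2)cc1`, N9 of the azide carries a benzene ring with a cyano group at its para position, N1 is the central nitrogen and N7 the terminal one. In the alkyne, C4 carries an oxazole ring, bonded through the ring carbon between oxygen and nitrogen, and C6 is the terminal carbon with its hydrogen. As drawn, from left to right, this step is a 1,3-dipolar cycloaddition of an azide to an alkyne. N9-C4 forms and N7-C6 forms, so a five-membered ring closes, with the cyanophenyl group on N9 and the oxazole ring on the neighbouring C4.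

The saddle point and the minima on both sides were optimised at B3LYP-D3(BJ)/def2-SVP; every other level named here is a single point on those geometries. How high is the barrier, and what does the step yield overall? The level is B3LYP-D3(BJ)/def2-SVP in the gas phase, the energies are given in electronic energy and a barrier is counted from the separated molecules, unless something else is named. The calculation gives a barrier of 12.1 kcal/mol at B3LYP-D3(BJ)/def2-SVP in the gas phase, in electronic energy, above the separated molecules. The step as a whole carries a reaction energy of -71.5 kcal/mol at B3LYP-D3(BJ)/def2-SVP in the gas phase, in electronic energy, between the separate, relaxed molecules of the two sides.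

What becomes of these numbers when the basis set stays and the level is B3LYP/def2-SVP? The saddle point now stands at a barrier of 19.6 kcal/mol at B3LYP/def2-SVP//B3LYP-D3(BJ)/def2-SVP in the gas phase, in electronic energy, above the separated molecules. Beside it comes a reaction energy of -64.3 kcal/mol at B3LYP/def2-SVP//B3LYP-D3(BJ)/def2-SVP in the gas phase, in electronic energy, between the separate, relaxed molecules of the two sides. From B3LYP-D3(BJ)/def2-SVP to B3LYP/def2-SVP//B3LYP-D3(BJ)/def2-SVP the barrier, counted from the separated molecules, rises by 7.5 kcal/mol; both barriers are in electronic energy in the gas phase.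

Next the basis set is exchanged, with B3LYP-D3(BJ)/6-31G(d). This single point yields a barrier of 10.3 kcal/mol at B3LYP-D3(BJ)/6-31G(d)//B3LYP-D3(BJ)/def2-SVP in the gas phase, in electronic energy, above the separated molecules. The two sides of the step are separated by a reaction energy of -73.3 kcal/mol at B3LYP-D3(BJ)/6-31G(d)//B3LYP-D3(BJ)/def2-SVP in the gas phase, in electronic energy, between the separate, relaxed molecules of the two sides. From B3LYP-D3(BJ)/def2-SVP to B3LYP-D3(BJ)/6-31G(d)//B3LYP-D3(BJ)/def2-SVP the barrier, counted from the separated molecules, falls by 1.8 kcal/mol; both barriers are in electronic energy in the gas phase.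

Another functional on the original basis set is PBE0-D3(BJ)/def2-SVP. Its values are a barrier of 12.1 kcal/mol at PBE0-D3(BJ)/def2-SVP//B3LYP-D3(BJ)/def2-SVP in the gas phase, in electronic energy, above the separated molecules and a reaction energy of -80.4 kcal/mol at PBE0-D3(BJ)/def2-SVP//B3LYP-D3(BJ)/def2-SVP in the gas phase, in electronic energy, between the separate, relaxed molecules of the two sides. From B3LYP-D3(BJ)/def2-SVP to PBE0-D3(BJ)/def2-SVP//B3LYP-D3(BJ)/def2-SVP the barrier, counted from the separated molecules, moves by 0.0 kcal/mol: the two values count as about the same; both barriers are in electronic energy in the gas phase.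

Two levels remain that differ from the geometry's own in functional and basis set alike. The first, M06-2X/6-311+G(d,p), has a barrier of 18.4 kcal/mol at M06-2X/6-311+G(d,p)//B3LYP-D3(BJ)/def2-SVP in the gas phase, in electronic energy, above the separated molecules. With it goes a reaction energy of -70.9 kcal/mol at M06-2X/6-311+G(d,p)//B3LYP-D3(BJ)/def2-SVP in the gas phase, in electronic energy, between the separate, relaxed molecules of the two sides. From B3LYP-D3(BJ)/def2-SVP to M06-2X/6-311+G(d,p)//B3LYP-D3(BJ)/def2-SVP the barrier, counted from the separated molecules, rises by 6.3 kcal/mol; both barriers are in electronic energy in the gas phase.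

The second, ωB97X-D/def2-TZVP, has a barrier of 20.0 kcal/mol at ωB97X-D/def2-TZVP//B3LYP-D3(BJ)/def2-SVP in the gas phase, in electronic energy, above the separated molecules. With it goes a reaction energy of -70.4 kcal/mol at ωB97X-D/def2-TZVP//B3LYP-D3(BJ)/def2-SVP in the gas phase, in electronic energy, between the separate, relaxed molecules of the two sides. From B3LYP-D3(BJ)/def2-SVP to ωB97X-D/def2-TZVP//B3LYP-D3(BJ)/def2-SVP the barrier, counted from the separated molecules, rises by 7.9 kcal/mol; both barriers are in electronic energy in the gas phase.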